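`C[S@:4](=O)[O:5][CH2:6][CH:8]=[CH2:3]`

What has to be made and what has to be broken here? Look for C3-S4 and C6-O5 in `C[S@:4](=O)[O:5][CH2:6][CH:8]=[CH2:3]>>C[S@@:4](=O)([CH2:3][CH:8]=[CH2:6])=[O:5]`. The step drawn here, read from left to right, is a [2,3] rearrangement of an allyl sulfinate to an allyl sulfone. What do you start from? In `[CH2:3]=[CH:8][CH2:6][O:5][S@:4](C)=O`, the sulfur S4 carries a methyl group, one doubly bonded oxygen and the singly bonded O5. O5 links S4 to the allyl chain at the methylene carbon C6; C6 is joined to C8, which bears one hydrogen, and C3 is the methylene end doubly bonded to C8. What changes? C3-S4 forms and C6-O5 breaks. C3-C8 drops to a single bond, C8-C6 rises to a double bond, and O5-S4 rises to a double bond. In `[CH2:6]=[CH:8][CH2:3][S:4](C)(=O)=[O:5]`, S4 carries the methyl group, two doubly bonded oxygens and the allyl chain through C3, and C6 is now the methylene end.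

Barriers are heights above the reactant at its lowest located minimum; every structure stays as optimised in the gas phase; a solvent model changes the energy alone; all barriers rest on electronic energies from B3LYP-D3(BJ)/def2-SVP. In a conductor-like polarizable continuum model of acetonitrile this step's barrier is 32.6 kcal/mol; in the SMD (solvation model based on density) continuum model of acetonitrile it is 33.4 kcal/mol: a change of +0.8 kcal/mol. Among the steps counted for the class, 96 in all, this change of model moves the barrier by +0.5 kcal/mol in the median; +0.3 kcal/mol to +0.9 kcal/mol covers eight of ten steps; this step belongs to those counted and lies within that span. Turning to a further step of this class, the barrier in the SMD model of acetonitrile is estimated as the one in the conductor-like model of acetonitrile plus 0.5 kcal/mol, the margin being 0.4 kcal/mol, the farthest that the span runs from its median; the margin is on the shift alone, not on how true either model is; more than half of the median shift is margin here (0.4 kcal/mol of 0.5 kcal/mol): the direction carries to a further step, the size much less so. On the present step 32.6 kcal/mol plus 0.5 kcal/mol comes out at 33.1 kcal/mol, beside 33.4 kcal/mol computed in the SMD model of acetonitrile; the two lie 0.3 kcal/mol apart, inside the margin; with nothing added the gap would be 0.8 kcal/mol.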